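The bonds to be made and broken are named by the atom labels of the reaction as drawn, `O=[c:5]1[o:4][n:9][c:2](-[c:6]2ccccc2F)[o:1]1>>O=[C:5]=[O:4].Fc1cccc[c:6]1[N:9]=[C:2]=[O:1]`. The step drawn here, read from left to right, is a loss of carbon dioxide from a dioxazolone to an isocyanate (the Lossen type). The left side holds one molecule, the dioxazolone `O=[c:5]1[o:4][n:9][c:2](-[c:6]2ccccc2F)[o:1]1`. Its five-membered ring runs C5, O4, N9, C2, O1 and back to C5. C5 is the ring's carbonyl carbon, bonded to both ring oxygens and carrying an exocyclic oxygen. C2 lies between N9 and O1 and carries an aryl ring through C6. That aryl ring is a phenyl ring with a fluorine on the carbon next to C6. The right side holds two molecules: carbon dioxide `O=[C:5]=[O:4]`, made up of C5, O4 and the exocyclic oxygen, and the isocyanate `[O:1]=[C:2]=[N:9][c:6]1ccccc1F`, in which N9 is bonded to C6 and to C2, and C2 to O1. One bond is new, C6-N9: C6 passes from C2 to N9, and C6-C2 is lost. N9-O4 breaks and C5-O1 breaks, which opens the ring at two places. C2-O1 rises to a double bond, and O4-C5 rises to a double bond. Each reaction energy is taken between the separate, relaxed molecules of the two sides; the comparison is of electronic energies in the gas phase; the geometries come from B3LYP-D3(BJ)/def2-SVP and stay the same at both levels. This step's reaction energy is -42.3 kcal/mol at M06-2X/def2-TZVP and -40.8 kcal/mol at ωB97M-V/def2-TZVP, a shift of +1.5 kcal/mol. Among the 256 steps counted for this class, the same change of level shifts the reaction energy by +1.6 kcal/mol in the median, by +1.4 kcal/mol to +1.9 kcal/mol in eight of ten; this step is among those counted and lies inside that span. As to a further step of the class, the class's rule gives its reaction energy at ωB97M-V/def2-TZVP as the one at M06-2X/def2-TZVP plus 1.6 kcal/mol, usually to within 0.3 kcal/mol (how far the span above reaches from its median); it is the shift's spread that the margin measures: how near either level comes to the true value is another matter. For this step the rule yields -42.3 kcal/mol plus 1.6 kcal/mol, that is -40.7 kcal/mol, where ωB97M-V/def2-TZVP gives -40.8 kcal/mol, 0.1 kcal/mol away, inside the margin.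

How often such an estimate holds was counted on some computed cases of the class; for further cases it may hold less often.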